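The reactant is a cyclic sulfone, a five-membered ring of four carbons and one sulfur: `O=[N+]([O-])c1cccc([C@H]2C=CCS2(=O)=O)c1`. With labels it reads `O=[N+]([O-])c1cccc([C@H:7]2[CH:6]=[CH:3][CH2:8][S:2]2(=O)=O)c1`. S2 carries two oxygens and stands between C7 and C8. C7 bears one hydrogen and a benzene ring, and that ring has a nitro group in the meta position. C8 is a methylene group with two hydrogens. C6 and C3 lie between these two carbons, each with one hydrogen, and they share the double bond of the ring.

Two bonds break, C7-S2 and C8-S2, and S2 leaves with its two oxygens as sulfur dioxide. C7-C6 rises to a double bond, C3-C8 rises to a double bond, and C6-C3 drops to a single bond. What stays behind is a diene with the nitrophenyl group on C7. Both paths change exactly these bonds. They part at the C7-C6 double bond of the product, which is Z on one path and E on the other. The Z-alkene path runs as `O=[N+]([O-])c1cccc([C@H:7]2[CH:6]=[CH:3][CH2:8][S:2]2(=O)=O)c1>>O=[N+]([O-])c1cccc(/[CH:7]=[CH:6]\[CH:3]=[CH2:8])c1.O=[S:2]=O`. The E-alkene path runs as `O=[N+]([O-])c1cccc([C@@H:7]2[CH:6]=[CH:3][CH2:8][S:2]2(=O)=O)c1>>O=[N+]([O-])c1cccc(/[CH:7]=[CH:6]/[CH:3]=[CH2:8])c1.O=[S:2]=O`. The reactants drawn for the two paths are mirror images, and either enantiomer can take either path.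

From these structures one would expect the two paths to be the two disrotatory modes of one cheletropic fragmentation. The forecaster reasoned that the two terminal carbons would have to rotate as the diene emerged. Its two hydrogens should make the sense of rotation at C8 cost nothing, and the difference should sit at C7 alone. On the way to the E-alkene the aryl ring should rotate outward, away from the departing sulfur dioxide. On the way to the Z-alkene it should rotate inward and press toward the inner hydrogen on C8 and the oxygens of the sulfur dioxide. The forecaster judged that the aryl ring would tolerate this poorly. It would also have to twist out of conjugation with the forming diene, and that twist would forfeit some stabilisation. The forecaster thought that the remote nitro group would leave the direction unchanged. The forecaster expected that the E-alkene path would have the lower barrier, and it expected a clear gap to the Z-alkene path, with no near tie.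

What follows is electronic energy at ωB97M-V/def2-TZVP on geometries from B3LYP-D3(BJ)/def2-SVP in the gas phase wherever nothing else is named, with each barrier counted from the reactant at its lowest located minimum. The order of the two barriers: the blind forecast that the E-alkene path would have the lower barrier holds: the barrier in electronic energy above the reactant at its lowest located minimum at ωB97M-V/def2-TZVP//B3LYP-D3(BJ)/def2-SVP in the gas phase on the E-alkene path, 30.0 kcal/mol, is lower than that on the Z-alkene path, 34.5 kcal/mol. The blind forecast of 4.0 kcal/mol for the gap by which the E-alkene path would lie below the other, both barriers taken in electronic energy above the reactant at its lowest located minimum at ωB97M-V/def2-TZVP//B3LYP-D3(BJ)/def2-SVP in the gas phase, came out 0.5 kcal/mol too small, which counts as a hit. In the calculation, the barrier in electronic energy above the reactant at its lowest located minimum at ωB97M-V/def2-TZVP//B3LYP-D3(BJ)/def2-SVP in the gas phase of the Z-alkene path lies 4.5 kcal/mol above that of the E-alkene path. The E-alkene path is favoured over the Z-alkene path, of the paths computed.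

The charges are IAO charges and the bond orders are of Wiberg's kind, in the IAO basis, at B3LYP-D3(BJ)/def2-SVP. How long are the two breaking bonds at each saddle point? Taking the Z-alkene path by itself, C7-S2 at the Z-alkene transition state, 2.47 Å, is longer than C8-S2, 2.25 Å. On the E-alkene path, C8-S2 at the E-alkene transition state, 2.23 Å, is shorter than C7-S2, 2.40 Å. Across the pair, C7-S2 at the E-alkene transition state, 2.40 Å, is shorter than that bond at the Z-alkene transition state, 2.47 Å. The two paths are about the same in the C8-S2 distance, the charge on C7 and the charge on C8, all at the transition state. The departing sulfur atom differs as well: the charge on S2 at the Z-alkene transition state, 1.49 e, is more negative than that at the E-alkene transition state, 1.52 e. As for the position along the path, the transition state is central in both paths.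

Each path ends in its diene and sulfur dioxide. The reaction energy in electronic energy between the separate, relaxed molecules of the two sides at ωB97M-V/def2-TZVP//B3LYP-D3(BJ)/def2-SVP in the gas phase on the Z-alkene path, 15.4 kcal/mol, is higher than that on the E-alkene path, 13.3 kcal/mol. Barriers can also be read from the energies of the geometry optimisation itself: the barrier in electronic energy above the reactant at its lowest located minimum at B3LYP-D3(BJ)/def2-SVP in the gas phase on the E-alkene path, 16.4 kcal/mol, is lower than that on the Z-alkene path, 19.3 kcal/mol.

Does the C7-S2 distance at the transition state go along with the barrier in this pair?

In this pair the lower barrier in electronic energy above the reactant at its lowest located minimum at ωB97M-V/def2-TZVP//B3LYP-D3(BJ)/def2-SVP in the gas phase goes with the shorter C7-S2 distance at the transition state.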